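`C[CH2:1][OH:7].COC(=O)C[C@H](C)[CH:2]=[O:3]>>C[CH:1]=[O:7].COC(=O)C[C@H](C)[CH2:2][OH:3]`

`C[CH2:1][OH:7].C[C@H](C1CCC1)[CH:2]=[O:3]>>C[CH:1]=[O:7].C[C@H](C1CCC1)[CH2:2][OH:3]`

As drawn, from left to right, either reaction is an uncatalysed transfer of two hydrogens from an alcohol to a carbonyl group.

In both the (methoxycarbonyl)methyl member and the cyclobutyl member the alcohol is ethanol, with H7 on its oxygen O7 and H1 on its carbinol carbon C1. The partner in each member is an aldehyde, whose carbonyl group joins C2 to O3. Two bonds form, H1-C2 and H7-O3, and two bonds break, H1-C1 and O7-H7. H1 thus passes from carbon to carbon, and H7 passes from oxygen to oxygen. C1-O7 rises to a double bond, and C2-O3 drops to a single bond. Besides O3 and its own hydrogen, C2 carries one other carbon, an unlabelled stereocentre that also bears a methyl group and a hydrogen. The one changed group stands on this stereocentre, next to C2 and not on a reacting atom. In the (methoxycarbonyl)methyl member it is a methylene unit carrying a methyl ester; in the cyclobutyl member it is a four-membered carbon ring attached through one ring carbon. Ethanol becomes acetaldehyde in each member. Each aldehyde becomes a primary alcohol, with two hydrogens on C2 and a hydroxyl group at O3, and the stereocentre and its changed group stay in place.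

The geometries come from B3LYP-D3(BJ)/def2-SVP for both kinds of energy, the harmonic frequencies from the same level; either member's barrier starts from the separated molecules; at 1.0 kcal/mol or less a gap counts as too close to call; the level and the medium stay the same throughout: B3LYP-D3(BJ)/def2-SVP, in the gas phase; for the free energies every molecule counts as an ideal gas at 1 atm and 298.15 K; from two separated molecules a barrier in free energy also counts the free motion that is lost when the two move as one at the saddle point, which the electronic energy leaves out.

The (methoxycarbonyl)methyl member's barrier stands at 19.9 kcal/mol and the cyclobutyl member's at 19.1 kcal/mol in electronic energy: 0.8 kcal/mol apart, and so too close to call.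

In free energy the calculation gives 29.9 kcal/mol for the (methoxycarbonyl)methyl member and 28.5 kcal/mol for the cyclobutyl member, a gap of 1.4 kcal/mol with the cyclobutyl member as the lower.

From electronic energy to free energy the (methoxycarbonyl)methyl member's barrier moves by +10.0 kcal/mol and the cyclobutyl member's by +9.4 kcal/mol; with its sign, as the cyclobutyl member's barrier less the (methoxycarbonyl)methyl member's, the gap reads -0.8 kcal/mol and then -1.4 kcal/mol: a move of 0.6 kcal/mol.

With 250 pairs of 226 reactions of this class counted, a gap moves by 0.5 kcal/mol in the median where a barrier moves by 9.8 kcal/mol (sizes alone), and by 0.9 kcal/mol or less in eight pairs of ten; where the gap is called in electronic energy, in 136 pairs, the order holds in free energy in 110, turns in none and is too close to call in 26; this pair is one of those counted.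

Turning to a further pair of the class, carry the gap over from electronic energy to free energy unchanged and allow 0.9 kcal/mol, which covers eight cases of ten; the barriers themselves move at least twice as far: 9.8 kcal/mol in the median against 0.5 kcal/mol; these numbers are on the change of the kind of energy alone, not on how true the harmonic treatment is.

Worked on this pair: a move of 0.6 kcal/mol, within the 0.9 kcal/mol that eight of ten keep; and an order that cannot be called in electronic energy is called in free energy: the lower barrier is the cyclobutyl member's.

How often such an estimate holds was counted on some computed cases of the class; for further cases it may hold less often.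

Outside that comparison, on the same geometries, the more reliable ωB97M-V/def2-TZVP gives electronic barriers of 29.0 kcal/mol for the (methoxycarbonyl)methyl member and 27.4 kcal/mol for the cyclobutyl member.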